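`C[C:8]#[N+:6][O-:4].c1coc([CH:1]=[S:5])n1`

I start with the ring of five atoms in which the bonds change: C8, N6, O4, C1 and S5. The step that holds it is `C[C:8]#[N+:6][O-:4].c1coc([CH:1]=[S:5])n1>>C[C:8]1=[N:6][O:4][C@@H:1](c2ncco2)[S:5]1`. The step drawn here, read from left to right, is a 1,3-dipolar cycloaddition of a nitrile oxide to a thiocarbonyl group.

I read the partners one at a time. In `C[C:8]#[N+:6][O-:4]`, C8 carries a methyl group and a triple bond to N6. N6 bears a formal positive charge, and O4, bonded to N6, bears a formal negative charge. In `[S:5]=[CH:1]c1ncco1`, C1 carries a hydrogen, a double bond to S5 and a five-membered ring holding one oxygen and one nitrogen. Two bonds form: C8-S5 and O4-C1. S5-C1 drops to a single bond, and C8-N6 drops to a double bond. In `CC1=NO[C@@H](c2ncco2)S1`, the five atoms are closed into a ring.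

Now the questions. How high is the barrier of this step? Which kind of energy do I quote? From which zero do I count?

What follows is electronic energy at ωB97M-V/def2-TZVP on geometries from B3LYP-D3(BJ)/def2-SVP in the gas phase wherever nothing else is named, with each barrier counted from the separated molecules. The calculation places the saddle point at a barrier of 2.7 kcal/mol in electronic energy above the separated molecules at ωB97M-V/def2-TZVP//B3LYP-D3(BJ)/def2-SVP in the gas phase.

Next I take the kinds of energy in turn. Zero-point energy comes in, and I write down a barrier of 3.3 kcal/mol in electronic energy with zero-point energy above the separated molecules at ωB97M-V/def2-TZVP//B3LYP-D3(BJ)/def2-SVP in the gas phase. For enthalpy I note a barrier of 2.9 kcal/mol in enthalpy above the separated molecules at ωB97M-V/def2-TZVP//B3LYP-D3(BJ)/def2-SVP in the gas phase. Free energy comes next, in its harmonic form, with a barrier of 14.4 kcal/mol in free energy (harmonic, 1 atm) above the separated molecules at ωB97M-V/def2-TZVP//B3LYP-D3(BJ)/def2-SVP in the gas phase.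

Then the soft vibrations need attention. The treatment of low modes after Grimme gives each vibration an entropy between that of a harmonic oscillator and that of a free rotor, nearer the rotor the softer the vibration, while zero-point energy and enthalpy stay harmonic. This treatment brings a barrier of 15.2 kcal/mol in free energy (low modes after Grimme, 1 atm) above the separated molecules at ωB97M-V/def2-TZVP//B3LYP-D3(BJ)/def2-SVP in the gas phase.

The standard state is the next thing I change. The harmonic treatment now gives a barrier of 12.5 kcal/mol in free energy (harmonic, 1 M) above the separated molecules at ωB97M-V/def2-TZVP//B3LYP-D3(BJ)/def2-SVP in the gas phase. The Grimme treatment gives a barrier of 13.4 kcal/mol in free energy (low modes after Grimme, 1 M) above the separated molecules at ωB97M-V/def2-TZVP//B3LYP-D3(BJ)/def2-SVP in the gas phase.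

Where does the count start? So far I have used the separated molecules. From the second zero I read a barrier of 8.3 kcal/mol in electronic energy above the complex of the two partners at ωB97M-V/def2-TZVP//B3LYP-D3(BJ)/def2-SVP in the gas phase. In free energy I read a barrier of 9.3 kcal/mol in free energy (low modes after Grimme, 1 M) above the complex of the two partners at ωB97M-V/def2-TZVP//B3LYP-D3(BJ)/def2-SVP in the gas phase.

I also want the distance between the two zeros. Counted from the complex of the two partners the barrier in electronic energy at B3LYP-D3(BJ)/def2-SVP in the gas phase is 7.9 kcal/mol higher than counted from the separated molecules. One caution: in a basis of this size each partner borrows the other's basis functions once the two are close, which lowers the complex and the transition state by a few kcal/mol against the separated molecules (basis-set superposition).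

Last comes where the step leads, with the ring closed. I get a reaction energy in electronic energy between the minima at the two ends of the path at B3LYP-D3(BJ)/def2-SVP in the gas phase that comes to -26.5 kcal/mol. The calculation gives a reaction energy in electronic energy between the minima at the two ends of the path at ωB97M-V/def2-TZVP//B3LYP-D3(BJ)/def2-SVP in the gas phase that comes to -38.3 kcal/mol.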